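Put yourself where the forecaster stood. It saw the structures, the bonds that change, the level, the medium and what was asked. It saw no number of the calculation. So what was on the table? The step as drawn: `CO[Si](OC)(OC)[C:5]([S:7][CH2:2][CH:6]=[CH2:4])=[CH2:3]>>CO[Si](OC)(OC)[C:5](=[S:7])[CH2:3][CH2:4][CH:6]=[CH2:2]`. The step drawn here, read from left to right, is a Claisen-type [3,3]-sigmatropic rearrangement of an allyl vinyl or allyl aryl ether, sulfide or amine.

Read the drawing with me. S7 is joined to C5 and to C2, and C2 starts an allyl chain that runs on through C6 to C4. C5 carries a silicon atom with three methoxy groups, and it is doubly bonded to the end carbon C3. Which bonds must change? C3-C4 forms and S7-C2 breaks. C5-S7 rises to a double bond and C3-C5 drops to a single bond. C2-C6 rises to a double bond and C6-C4 drops to a single bond. The six atoms C2, C6, C4, C3, C5 and S7 make up the ring of reacting atoms. The path in question has them in a boat, lying roughly as in the boat form of cyclohexane, not as in its chair form.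

How high would you put this climb? The forecaster reasoned from the unsubstituted parent on its chair path. It reasoned that the boat would cost something extra. It also thought that the weak carbon-sulfur double bond of the product would add a little more. And the bonds at the saddle point? The forecaster argued that a large and polarizable sulfur would let S7-C2 stretch at small cost. It expected both the breaking and the forming bond to be long, with S7-C2 slightly the longer of the two. The forecaster judged that the transition state would be central on the path.

Now to the calculation, and to a convention you need for its energies: unless something else is named, an energy here is an electronic energy at ωB97X-D/def2-SVP on geometries from B3LYP-D3(BJ)/def2-SVP in the gas phase and a barrier is counted from the reactant at its lowest located minimum. What does a surrounding medium do to the climb? Take acetonitrile. Going from the gas phase to a conductor-like polarizable continuum model of acetonitrile at B3LYP-D3(BJ)/def2-SVP, in electronic energy, moves the barrier, counted from the reactant at its lowest located minimum, by 0.9 kcal/mol: the two values count as about the same. With the second continuum model, going from the gas phase to the SMD (solvation model based on density) continuum model of acetonitrile at B3LYP-D3(BJ)/def2-SVP, in electronic energy, lowers the barrier, counted from the reactant at its lowest located minimum, by 1.4 kcal/mol. Toluene comes next. Going from the gas phase to a conductor-like polarizable continuum model of toluene at B3LYP-D3(BJ)/def2-SVP, in electronic energy, moves the barrier, counted from the reactant at its lowest located minimum, by 0.4 kcal/mol: the two values count as about the same. With its second model, going from the gas phase to the SMD (solvation model based on density) continuum model of toluene at B3LYP-D3(BJ)/def2-SVP, in electronic energy, lowers the barrier, counted from the reactant at its lowest located minimum, by 1.1 kcal/mol.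

Now the height itself, method by method. Keeping the structures of the saddle point and of the minima on both sides as B3LYP-D3(BJ)/def2-SVP gave them, the barrier in electronic energy above the reactant at its lowest located minimum in the gas phase is 24.9 kcal/mol at B3LYP-D3(BJ)/def2-SVP, 23.7 kcal/mol at B3LYP-D3(BJ)/6-31G(d), 31.0 kcal/mol at M06-2X/def2-TZVP, 27.0 kcal/mol at PBE0-D3(BJ)/def2-SVP and 31.5 kcal/mol at ωB97X-D/def2-SVP. The blind forecast of 34.0 kcal/mol for the barrier in electronic energy above the reactant at its lowest located minimum at ωB97X-D/def2-SVP//B3LYP-D3(BJ)/def2-SVP in the gas phase proved 2.5 kcal/mol too high.

Take the forming bond. The optimised saddle point has C3-C4 at 2.18 Å at the transition state, against C3-C4 at 1.55 Å at the product end of the path. The blind forecast of 2.35 Å for C3-C4 at the transition state proved 0.17 Å too long.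

And the breaking bond? The same structure has S7-C2 at 2.46 Å, against S7-C2 at 1.85 Å at the reactant end of the path. The blind forecast of 2.42 Å for S7-C2 at the transition state proved 0.04 Å too short, which counts as a hit.

How far has each bond come? You need a yardstick for that: by bond order is meant the Wiberg bond order in the IAO basis, by charge the IAO charge, at B3LYP-D3(BJ)/def2-SVP. The saddle point carries a bond order of 0.41 for C3-C4 at the transition state and a bond order of 0.38 for S7-C2. Around the ring it shows a bond order of 1.40 for C5-S7 and a bond order of 1.51 for C2-C6. The remaining pair has a bond order of 1.47 for C3-C5 and a bond order of 1.43 for C6-C4.

Where does the charge sit? Sulfur carries a charge of 0.09 e on S7 at the reactant end of the path, beside a charge of -0.06 e on S7 at the transition state. The allyl carbon that sulfur holds has a charge of -0.30 e on C2 at the reactant end of the path, beside a charge of -0.25 e on C2 at the transition state. And the two carbons of the forming bond? One has a charge of -0.24 e on C3 at the reactant end of the path, beside a charge of -0.24 e on C3 at the transition state. The other has a charge of -0.29 e on C4 at the reactant end of the path, beside a charge of -0.24 e on C4 at the transition state.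

Put the two drawn bonds side by side. C3-C4 has covered 42% of the way to its product bond order, and S7-C2 has covered 61% of the way to its product bond order. At the transition state, C3-C4 is less advanced than S7-C2. On average the two forming and breaking bonds stand at 51% of their change in bond order at the transition state, and the calculation assigns a synchronicity of 0.81 at the transition state. As for the whole route, the path runs in one stage. Where on that route does the saddle point stand? The blind forecast that the transition state would be central holds: the saddle point is central.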